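`COc1ccccc1[N:9]=[C:3]=[N:10]C.[O:4]=[CH:1][OH:5]`

Let us start with what hangs on the reacting atoms. C3 is the central carbon of the carbodiimide, with a nitrogen on each side: N9 carries the aryl ring, whose methoxy group stands ortho to that nitrogen, and N10 carries a methyl group. Formic acid brings C1, which holds one hydrogen, the carbonyl oxygen O4 and the hydroxyl oxygen O5, and O5 holds H5. Written out with these labels, the step is `COc1ccccc1[N:9]=[C:3]=[N:10]C.[O:4]=[CH:1][OH:5]>>COc1ccccc1[NH:9]/[C:3](=[N:10]/C)[O:4][CH:1]=[O:5]`. As drawn, from left to right, this step is an addition of a carboxylic acid to a carbodiimide over a ring of six, giving the O-acylisourea.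

Reading the two sides against each other, we see that N9-H5 and C3-O4 form, and O5-H5 breaks. N9-C3 drops to a single bond, O4-C1 drops to a single bond, and C1-O5 rises to a double bond. So the acid hands H5 to N9 from one oxygen and binds C3 through the other.

How high is the saddle point between these two sides? And when we say "the barrier", which number do we mean? We need a convention to begin with. Energies are given in electronic energy at ωB97M-V/def2-TZVP//B3LYP-D3(BJ)/def2-SVP in the gas phase and a barrier is counted from the separated molecules, unless something else is named. On that footing, the step has an 8.1 kcal/mol barrier above the separated molecules, in electronic energy at ωB97M-V/def2-TZVP//B3LYP-D3(BJ)/def2-SVP in the gas phase.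

Now we walk from one kind of energy to the next. With the zero-point energy put in, the saddle point stands at a 6.9 kcal/mol barrier above the separated molecules, in electronic energy with zero-point energy at ωB97M-V/def2-TZVP//B3LYP-D3(BJ)/def2-SVP in the gas phase.

The enthalpy of activation is the difference in enthalpy between the transition state and the starting molecules, the heat taken up in reaching the saddle point at constant pressure. For our step, next comes a 6.3 kcal/mol barrier above the separated molecules, in enthalpy at ωB97M-V/def2-TZVP//B3LYP-D3(BJ)/def2-SVP in the gas phase.

Free energy is the next column on the board, and there we write a 19.4 kcal/mol barrier above the separated molecules, in free energy (harmonic, 1 atm) at ωB97M-V/def2-TZVP//B3LYP-D3(BJ)/def2-SVP in the gas phase. Now we change the treatment of the low modes. The column then carries a 19.6 kcal/mol barrier above the separated molecules, in free energy (low modes after Grimme, 1 atm) at ωB97M-V/def2-TZVP//B3LYP-D3(BJ)/def2-SVP in the gas phase.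

One setting remains, the standard state, and it gives us two further entries. With the harmonic treatment we write a 17.5 kcal/mol barrier above the separated molecules, in free energy (harmonic, 1 M) at ωB97M-V/def2-TZVP//B3LYP-D3(BJ)/def2-SVP in the gas phase. With the low modes treated as before, we write a 17.7 kcal/mol barrier above the separated molecules, in free energy (low modes after Grimme, 1 M) at ωB97M-V/def2-TZVP//B3LYP-D3(BJ)/def2-SVP in the gas phase.

Where does the step lead? The path has a reaction energy that comes to -5.5 kcal/mol between the minima at the two ends of the path, in electronic energy at B3LYP-D3(BJ)/def2-SVP in the gas phase. The step has a reaction energy that comes to -5.8 kcal/mol between the minima at the two ends of the path, in electronic energy at ωB97M-V/def2-TZVP//B3LYP-D3(BJ)/def2-SVP in the gas phase.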